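`C/[N:3]=[C:7](C)/[CH:6]=[C:9](/C)[O:4][C:8](=O)c1ccoc1>>C[N:3](/[C:7](C)=[CH:6]\[C:9](C)=[O:4])[C:8](=O)c1ccoc1`

`C/[N:3]=[C:7](C)/[CH:6]=[C:9](/C)[O:4][C:8](=O)c1ccncc1>>C[N:3](/[C:7](C)=[CH:6]\[C:9](C)=[O:4])[C:8](=O)c1ccncc1`

The two reactions shown share their class: either one, taken from left to right as drawn, is a 1,5-shift of an acyl group from oxygen to nitrogen.

The single change between the two structures is the ring on C8: the 3-furyl member carries a five-membered ring with one ring oxygen there, the 4-pyridyl member a six-membered ring with one ring nitrogen. On the left-hand side of both members stands an open chain. N3, bearing a methyl group, is double-bonded to C7; C7 is singly bonded to C6; C6 is double-bonded to C9; and C9 is singly bonded to O4. C7 and C9 each bear a methyl group. O4 is bonded to C8, which has its own carbonyl oxygen and bears the ring. On the right-hand side, C8 with its carbonyl oxygen and ring is bonded to N3, and O4 is the carbonyl oxygen on C9 at the end of the chain. The right-hand side has the new bond N3-C8, and the bond O4-C8 is lost. Along the chain, N3-C7 drops to a single bond, C7-C6 rises to a double bond, C6-C9 drops to a single bond and C9-O4 rises to a double bond. On both sides the ring is bonded directly to C8, an atom whose bonds change. The ring oxygen of the 3-furyl member lies two bonds from the ring carbon attached to C8, the ring nitrogen of the 4-pyridyl member three bonds.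

One definition serves both members: right-hand side less left-hand side, taken between the reactant and the product, each at its lowest located minimum; the structures of reactants and products were optimised once, in the gas phase, and both media use them; the reaction energies compared are electronic ones, from the single level B3LYP-D3(BJ)/def2-SVP; lower means further towards the negative; at 1.0 kcal/mol or less apart, two reaction energies are too close to call.

In the gas phase, -10.4 kcal/mol is computed as the reaction energy of the 3-furyl member, -10.8 kcal/mol as that of the 4-pyridyl member, 0.4 kcal/mol from each other: no lower member is named.

The 3-furyl member's reaction energy in a conductor-like polarizable continuum model of acetonitrile amounts to -11.6 kcal/mol, the 4-pyridyl member's to -14.1 kcal/mol: a difference of 2.5 kcal/mol, and the 4-pyridyl member lies lower.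

The difference, the 4-pyridyl member's reaction energy less the 3-furyl member's, is what a formal exchange would cost or give: the 4-pyridyl member's reaction forwards together with the 3-furyl member's backwards.

Putting the conductor-like model of acetonitrile in place of the gas phase shifts the 3-furyl member's reaction energy by -1.2 kcal/mol and the 4-pyridyl member's by -3.3 kcal/mol; the difference reads -0.4 kcal/mol in the gas phase and -2.5 kcal/mol in the conductor-like model of acetonitrile and so changes by 2.1 kcal/mol.

Within the class (168 counted pairs from 147 reactions), a reaction energy shifts by 2.0 kcal/mol in the median, a difference by 1.1 kcal/mol (sizes only); eight in ten differences change by 2.2 kcal/mol at most; a lower member is named in the gas phase in 107 pairs; in the conductor-like model of acetonitrile that member stays lower in 82, gives way in 2, and the call is too close in 23; this pair was itself counted.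

For one more pair from the class, the difference in the gas phase is kept as the estimate in the conductor-like model of acetonitrile, with 2.2 kcal/mol either way covering eight cases out of ten; the ranking is kept in 82 of 107 ranked pairs; the 1.1 kcal/mol of a difference compares with 2.0 kcal/mol for a reaction energy on its own: larger, though not double; agreement between the two settings is counted; the accuracy of the continuum model is a separate matter.

Held against that rule, this pair's difference changes by 2.1 kcal/mol, within the rule's 2.2 kcal/mol; no ranking can be given in the gas phase; in the conductor-like model of acetonitrile the 4-pyridyl member is the lower.

How often such an estimate holds was counted on some computed cases of the class; for further cases it may hold less often.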